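`c1n[cH:3][n:2][n:1][cH:5]1.C1CC1[C:6]#[CH:4]`

You have two bonds to make, C5-C4 and C3-C6, and two to break, C5-N1 and N2-C3, in this reaction: `c1n[cH:3][n:2][n:1][cH:5]1.C1CC1[C:6]#[CH:4]>>c1n[cH:3][c:6](C2CC2)[cH:4][cH:5]1.[N:1]#[N:2]`. The step drawn here, read from left to right, is a Diels-Alder reaction of a triazine or pyridazine with an alkyne in which dinitrogen leaves in the same kinetic step. From the saddle point the path followed at this level leads down to the aromatic ring and dinitrogen and passes the bicyclic adduct's geometry without stopping at a minimum.

What are you looking at on the left? A triazine, a six-membered ring of three nitrogen atoms and three carbon atoms, and an alkyne with a cyclopropyl group on one end. In the triazine, N1 and N2 are neighbours, C5 is bonded to N1, and C3 is bonded to N2. Each of C3 and C5 carries a hydrogen. C3 has the third ring nitrogen, the one with no label, as its other neighbour, and C5 has an unlabelled ring carbon. In the alkyne, C4 and C6 share the triple bond: C4 carries a hydrogen, C6 the cyclopropyl group. And on the right? Two molecules. One is dinitrogen, in which N1 and N2 are joined by a triple bond. The other is a pyridine, a six-membered ring of one nitrogen atom and five carbon atoms. Where do you find the alkyne carbons in it? Reading the ring from its nitrogen, you meet C3, then C6 with its cyclopropyl group, then C4, then C5.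

The geometries come from B3LYP-D3(BJ)/def2-SVP and stay the same at both levels; the comparison is of electronic energies in the gas phase; each reaction energy is taken between the separate, relaxed molecules of the two sides. At B3LYP-D3(BJ)/def2-SVP this step's reaction energy is -98.9 kcal/mol; at ωB97M-V/def2-TZVP it is -100.6 kcal/mol: a shift of -1.7 kcal/mol. Over 156 counted steps of this class, the same change of level shifts the reaction energy by -2.1 kcal/mol in the median, by -3.2 kcal/mol to -1.1 kcal/mol in eight of ten; this step, one of those counted, lies inside that span. Given a further step of the class, the estimate of the reaction energy at ωB97M-V/def2-TZVP is the value at B3LYP-D3(BJ)/def2-SVP less 2.1 kcal/mol, usually to within 1.1 kcal/mol, that span's farthest reach from its median; it is the shift's spread that the margin measures: how near either level comes to the true value is another matter. On this step: -98.9 kcal/mol less 2.1 kcal/mol gives -101.0 kcal/mol; at ωB97M-V/def2-TZVP the calculation gives -100.6 kcal/mol; the difference, 0.4 kcal/mol, is inside the margin.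

How often such an estimate holds was counted on some computed cases of the class; for further cases it may hold less often.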